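`O=[S:7]1(=O)[CH2:8][C:2](F)=[CH:3][C@H:5]1c1ccccc1>>O=[S:7]=O.F[C:2](=[CH2:8])/[CH:3]=[CH:5]\c1ccccc1`

`O=[S:7]1(=O)[CH2:8][C:2](C(F)F)=[CH:3][C@H:5]1c1ccccc1>>O=[S:7]=O.FC(F)[C:2](=[CH2:8])/[CH:3]=[CH:5]\c1ccccc1`

The two reactions drawn here belong to one class: read from left to right, each is a cheletropic loss of sulfur dioxide from a 3-sulfolene to a diene.

In the fluoro member and the difluoromethyl member alike, the reactant is a five-membered ring of one sulfur and four carbon atoms, with two oxygen atoms doubly bonded to the sulfur and one carbon-carbon double bond in the ring. Around the ring the atoms run S7, C8, C2, C3, C5 and back to S7. C8 is a methylene carbon, C3 carries one hydrogen and is doubly bonded to C2, and C5 is a stereocentre bearing a hydrogen and a phenyl group. Two bonds break, C8-S7 and C5-S7, and these are the two links between the sulfur and the ring carbons. No bond forms between atoms that are unbonded in the reactant. Within the carbon chain, C8-C2 rises to a double bond, C3-C5 rises to a double bond, and C2-C3 drops to a single bond. The one group that is changed sits on C2. In the fluoro member C2 bears a fluorine atom; in the difluoromethyl member it bears a carbon with two fluorine atoms and one hydrogen. C2 holds neither breaking bond: it is the neighbour of C8, which loses its bond to sulfur, and its own bonds to C8 and C3 change order. Each reaction gives two products: sulfur dioxide, which holds S7 and both oxygen atoms, and an open-chain diene with a methylene end at C8, the varied group on C2 and the phenyl group on C5.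

The kind of energy and the medium stay the same throughout: electronic energy, in the gas phase; one set of geometries, from B3LYP-D3(BJ)/def2-SVP, serves both levels; for either member a barrier is the height above the reactant at its lowest located minimum; at 1.0 kcal/mol or less a gap counts as too close to call.

The fluoro member comes to a barrier of 17.7 kcal/mol at B3LYP-D3(BJ)/def2-SVP, the difluoromethyl member to one of 19.0 kcal/mol: the fluoro member has the lower one, by 1.3 kcal/mol.

At B3LYP-D3(BJ)/def2-TZVP one finds a barrier of 22.8 kcal/mol for the fluoro member and of 24.5 kcal/mol for the difluoromethyl member, a gap of 1.7 kcal/mol with the fluoro member as the lower.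

From B3LYP-D3(BJ)/def2-SVP to B3LYP-D3(BJ)/def2-TZVP the fluoro member's barrier moves by +5.1 kcal/mol and the difluoromethyl member's by +5.5 kcal/mol; with its sign, as the difluoromethyl member's barrier less the fluoro member's, the gap reads +1.3 kcal/mol and then +1.7 kcal/mol: a move of 0.4 kcal/mol.

Among 397 counted pairs that 293 reactions of the class form, the sizes of the moves have these medians: 5.1 kcal/mol for a barrier, 0.5 kcal/mol for a gap; for eight of ten gaps the move is 1.2 kcal/mol or less; 225 of the pairs have a gap that is called at B3LYP-D3(BJ)/def2-SVP: at B3LYP-D3(BJ)/def2-TZVP the order is kept in 183 of these, turned round in none and too close to call in 42; this pair is one of those counted.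

Turning to a further pair of the class, carry the gap over from B3LYP-D3(BJ)/def2-SVP to B3LYP-D3(BJ)/def2-TZVP unchanged and allow 1.2 kcal/mol, which covers eight cases of ten; against a gap's 0.5 kcal/mol, a barrier's own median move is 5.1 kcal/mol: twice as much or more; none of these numbers says how accurate either level is.

This pair's own move of the gap, 0.4 kcal/mol, lies within the 1.2 kcal/mol of eight in ten; the fluoro member has the lower barrier at B3LYP-D3(BJ)/def2-SVP and at B3LYP-D3(BJ)/def2-TZVP alike: the order holds.

How often such an estimate holds was counted on some computed cases of the class; for further cases it may hold less often.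

The barriers are better taken from ωB97M-V/def2-TZVP, which on the same geometries gives 32.8 kcal/mol for the fluoro member and 34.4 kcal/mol for the difluoromethyl member.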